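In `C[Se@@:8](=[O:7])[CH2:5]/[CH:3]=[CH:6]/C1CC1>>C[Se:8][O:7][C@H:6](C1CC1)[CH:3]=[CH2:5]`, the bond to be made is C6-O7 and the bond to be broken is C5-Se8. The step drawn here, read from left to right, is a [2,3]-sigmatropic rearrangement of an allylic sulfoxide or selenoxide (the Mislow-Evans type). The reactant is a methyl selenoxide: Se8 carries a methyl group, the doubly bonded O7 and the methylene carbon C5, and it is drawn as a stereocentre. C5 is joined to C3, and C3 is double-bonded to C6 in a trans alkene, with a cyclopropyl group on C6. In the product, O7 is singly bonded to C6 and to Se8, which carries the methyl group. C6 is a stereocentre in the product, bearing hydrogen, the cyclopropyl group, O7 and C3. C3-C5 rises to a double bond, and C5 is a terminal methylene end. C6-C3 drops to a single bond, and Se8-O7 drops to a single bond. At the transition state the reacting atoms form a ring of five atoms. The geometries come from B3LYP-D3(BJ)/def2-SVP and stay the same at both levels; by reaction energy is meant the difference between the reactant and the product, each at its lowest located minimum; the comparison is of electronic energies in the gas phase. At M06-2X/def2-TZVP this step's reaction energy is -13.9 kcal/mol; at ωB97M-V/def2-TZVP it is -13.7 kcal/mol, a shift of +0.2 kcal/mol. Among the 139 steps counted for this class, the median shift is +1.4 kcal/mol and eight of ten fall between 0.0 kcal/mol and +2.2 kcal/mol; this step, one of those counted, lies inside that span. Given a further step of the class, the estimate of the reaction energy at ωB97M-V/def2-TZVP is the value at M06-2X/def2-TZVP plus 1.4 kcal/mol; the margin is 1.4 kcal/mol (how far the span above reaches from its median); such a margin covers the move from one level to the other and says nothing of the error left at the second. Worked on this step, -13.9 kcal/mol plus 1.4 kcal/mol makes -12.5 kcal/mol, where ωB97M-V/def2-TZVP gives -13.7 kcal/mol; 1.2 kcal/mol apart, inside the margin.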